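Which groups sit on the reacting atoms of `c1c[n:3][c:1]([N:4]=[N+:6]=[N-:5])cc1C1CCCC1>>c1c[n:3]2[n:5][n:6][n:4][c:1]2cc1C1CCCC1`? C1 carries the azide group through N4, and its neighbour in the ring is N3. The azide chain runs from N4 through N6 to the terminal N5. The cyclopentyl group stands on the ring carbon opposite N3, on none of these atoms. The step drawn here, read from left to right, is an azide-tetrazole ring closure. As drawn, N3-N5 forms and no bond breaks. The product carries a five-membered ring with four nitrogens, fused to the six-membered ring.

What must be paid before that bond exists? The forecaster reasoned that the azide group must bend and swing over toward N3. It thought that N3 must give up part of its lone-pair character. The forecaster expected delocalization across the bicyclic pi system to stabilize the saddle point against these costs. The cyclopentyl group was thought to have almost no effect. And what of the end point? The forecaster reasoned that the stabilization of the new ring would compete with what the six-membered ring gives up and with the cost of fusing the two rings. It expected the product to lie below the reactant.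

Before any number can be trusted, one must ask what it is a number of. Unless something else is named, an energy here is an electronic energy at ωB97M-V/def2-TZVP on geometries from B3LYP-D3(BJ)/def2-SVP in the gas phase, and a barrier is counted from the reactant at its lowest located minimum. On that footing the calculation arrives at a barrier in electronic energy above the reactant at its lowest located minimum at ωB97M-V/def2-TZVP//B3LYP-D3(BJ)/def2-SVP in the gas phase that comes to 19.8 kcal/mol. The blind forecast of 22.0 kcal/mol for the barrier in electronic energy above the reactant at its lowest located minimum at ωB97M-V/def2-TZVP//B3LYP-D3(BJ)/def2-SVP in the gas phase was 2.2 kcal/mol too high.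

Is that bare figure the one to quote? The vibrations are the next thing to ask about. With them in the account, the step has a barrier in electronic energy with zero-point energy above the reactant at its lowest located minimum at ωB97M-V/def2-TZVP//B3LYP-D3(BJ)/def2-SVP in the gas phase that comes to 19.2 kcal/mol. The enthalpy of activation is the heat content of the saddle point minus that of the reactant, with vibrational energy at the given temperature counted in. For this quantity the step has a barrier in enthalpy above the reactant at its lowest located minimum at ωB97M-V/def2-TZVP//B3LYP-D3(BJ)/def2-SVP in the gas phase that comes to 18.6 kcal/mol. Going from electronic energy to enthalpy at B3LYP-D3(BJ)/def2-SVP in the gas phase lowers the barrier, counted from the reactant at its lowest located minimum, by 1.1 kcal/mol. And the free energy? Here the step comes with a barrier in free energy (harmonic, 1 atm) above the reactant at its lowest located minimum at ωB97M-V/def2-TZVP//B3LYP-D3(BJ)/def2-SVP in the gas phase that comes to 19.0 kcal/mol. What hangs on the low modes? The step then comes with a barrier in free energy (low modes after Grimme, 1 atm) above the reactant at its lowest located minimum at ωB97M-V/def2-TZVP//B3LYP-D3(BJ)/def2-SVP in the gas phase that comes to 19.4 kcal/mol. Does the standard state matter? The step also has a barrier in free energy (harmonic, 1 M) above the reactant at its lowest located minimum at ωB97M-V/def2-TZVP//B3LYP-D3(BJ)/def2-SVP in the gas phase that comes to 19.0 kcal/mol and a barrier in free energy (low modes after Grimme, 1 M) above the reactant at its lowest located minimum at ωB97M-V/def2-TZVP//B3LYP-D3(BJ)/def2-SVP in the gas phase that comes to 19.4 kcal/mol.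

Where does the step lead? The path ends with a reaction energy of -4.8 kcal/mol in electronic energy between the minima at the two ends of the path at ωB97M-V/def2-TZVP//B3LYP-D3(BJ)/def2-SVP in the gas phase. The same two minima show a reaction energy of 0.9 kcal/mol in electronic energy between the minima at the two ends of the path at B3LYP-D3(BJ)/def2-SVP in the gas phase. The two molecules give a reaction energy of -4.9 kcal/mol in electronic energy between the separate, relaxed molecules of the two sides at ωB97M-V/def2-TZVP//B3LYP-D3(BJ)/def2-SVP in the gas phase. The blind forecast of -5.0 kcal/mol for the reaction energy in electronic energy between the separate, relaxed molecules of the two sides at ωB97M-V/def2-TZVP//B3LYP-D3(BJ)/def2-SVP in the gas phase was 0.1 kcal/mol too low, which counts as a hit.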